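Start with what sits on the atoms you are going to watch. The reactant is `[H]/N=[C:4](\[O:6]C)[CH2:5]/[C:2](C)=N\[H]`. C4 carries the methoxy oxygen O6 and a nitrogen joined by a double bond. C2 carries a methyl group and a nitrogen joined by a double bond as well. Between them stands C5, a methylene carbon bonded to both. So you have a chain of C4, C5 and C2, with a methoxy group at one end only.

Now the whole step as drawn: `[H]/N=[C:4](\[O:6]C)[CH2:5]/[C:2](C)=N\[H]>>N=[C:4]=[CH2:5].[H]/N=[C:2](/C)[O:6]C`. What has to happen to get from left to right? Compare the two sides. O6 ends up on C2, so C2-O6 forms and C4-O6 breaks. C5 parts company with C2, so C5-C2 breaks. C5-C4 rises to a double bond. Two molecules leave: `[CH2:5]=[C:4]=N`, which holds C4 and C5, and `[H]/N=[C:2](/C)[O:6]C`, which holds C2 and the methoxy group. The methyl group on O6 travels with its oxygen, and the hydrogens on the two nitrogens stay where they are. At the transition state the reacting atoms C2, C5, C4 and O6 form a ring of four atoms.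

What would you expect from the drawing alone? The forecaster reasoned that an oxygen shift coupled to cleaving a carbon-carbon single bond would be electronically disfavoured across a four-membered ring. The forecaster thought the nitrogen on C4 might push electron density toward the departing oxygen. It expected the nitrogen on C2 to make C2 an electrophilic carbon open to the oxygen lone pair. The forecaster judged that neither nitrogen would lower the barrier much. It reasoned that the four-centre arrangement and the loss of the carbon-carbon bond would weigh more than any such help.

And the sequence? The forecaster reasoned that O6 would reach toward C2 ahead of everything else, because nucleophilic addition to an imine carbon should be easy. It expected C2-O6 to be substantially formed before C4-O6 truly broke. Only with O6 bonded to both carbons should the expulsion from C4 and the cleavage of C5-C2 come. The forecaster pictured two stages through a single saddle. The forecaster argued that cleaving the strong carbon-carbon bond would govern the path and that the transition state should sit past the midpoint. The forecaster concluded that the transition state would be late.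

Now walk the path. Barriers are counted from the minimum at the reactant end of the path; unless something else is named they are given in electronic energy, in the gas phase, at B3LYP-D3(BJ)/def2-SVP. By bond order is meant the Wiberg bond order in the IAO basis.

What is O6 doing between its two carbons? 24% into the stretch of the path in which the bonds change, the electronic energy at B3LYP-D3(BJ)/def2-SVP in the gas phase stands at 44.9 kcal/mol above the minimum at the reactant end of the path; C2-O6 is 2.02 Å long (bond order 0.15), C5-C2 is 1.58 Å long (0.93), C4-O6 is 1.67 Å long (0.73).

Now look for the top of the path. Where does it lie? The transition state lies at 61% of the stretch of the path in which the bonds change. How high is it? The calculation gives a barrier of 81.9 kcal/mol in electronic energy above the minimum at the reactant end of the path at B3LYP-D3(BJ)/def2-SVP in the gas phase. Beside it stands a barrier of 85.3 kcal/mol in electronic energy above the minimum at the reactant end of the path at ωB97M-V/def2-TZVP//B3LYP-D3(BJ)/def2-SVP in the gas phase. The blind forecast of 42.0 kcal/mol for the barrier in electronic energy above the minimum at the reactant end of the path at B3LYP-D3(BJ)/def2-SVP in the gas phase came out 39.9 kcal/mol too low. Now the place of the saddle on the path: the blind forecast that the transition state would be late does not hold: judged by how far the bond changes have come, the transition state is central.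

And the bonds: do they change together or one after the other? Along the path C4-O6 changes before C5-C2. Mark those two bonds on the path: C4-O6 reaches half of its change at 41% of the stretch of the path in which the bonds change, and C5-C2 reaches half of its change at 66% of that stretch. For the pair of bonds at O6, the blind forecast that C2-O6 would change before C4-O6 along the path has the numbers leaning against it: they put C4-O6 ahead, though not by enough on every measure for a firm call. The forecast that the path would run in two stages does not hold: the path runs in one stage.

Take one more look at the three bonds, on the far side of the saddle. 73% into the stretch of the path in which the bonds change, the electronic energy at B3LYP-D3(BJ)/def2-SVP in the gas phase stands at 75.9 kcal/mol above the minimum at the reactant end of the path; C2-O6 is 1.57 Å long (bond order 0.75), C5-C2 is 1.96 Å long (0.37), C4-O6 is 2.17 Å long (0.11). The point at 73% of that stretch is not the path's end: its energy stands 53.0 kcal/mol above the minimum at the product end of the path. The calculation assigns the whole step a reaction energy in electronic energy between the minima at the two ends of the path at B3LYP-D3(BJ)/def2-SVP in the gas phase that comes to 22.9 kcal/mol.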